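In the drawn reaction `COC(=O)[c:1]1c(=O)o[cH:5][cH:4][cH:7]1.C1CC1[CH:3]=[CH2:8]>>COC(=O)[C@:1]12C(=O)O[C@H:5]([CH:4]=[CH:7]1)[CH2:8][C@@H:3]2C1CC1`, C1 carries a methyl ester group and is bonded to the ring carbonyl carbon, while C5 is bonded to the ring oxygen. C3 carries a cyclopropyl group and one hydrogen, and C8 is a methylene end. As drawn, from left to right, this step is a Diels-Alder reaction of a 2-pyrone with an alkene. The pyrone `COC(=O)[c:1]1[cH:7][cH:4][cH:5]oc1=O` is a six-membered ring of five carbons and one oxygen, in which C7 and C4 connect C1 to C5 along one side, and the carbonyl carbon and the oxygen connect them along the other. The alkene `[CH2:8]=[CH:3]C1CC1` is vinylcyclopropane, whose double bond is C3-C8. The product side holds one molecule, `COC(=O)[C@:1]12[CH:7]=[CH:4][C@H:5]([CH2:8][C@@H:3]1C1CC1)OC2=O`. C1-C3 forms and C5-C8 forms, and no bond breaks in the drawing. C3-C8 drops to a single bond. In the former pyrone ring, C1-C7 drops to a single bond, C4-C5 drops to a single bond, and C7-C4 rises to a double bond. C1 now has four carbon neighbours: the ester carbon, the ring carbonyl carbon, C7 and C3. C5 has the oxygen, C4, C8 and one hydrogen as neighbours. C3 has C1, C8, the cyclopropyl group and one hydrogen, and C8 is a methylene group between C3 and C5. C1 and C5 are the bridgeheads of a bicyclic skeleton with three bridges: the carbonyl carbon and the oxygen, C7 and C4, and C3 and C8. Each of its three rings has six members. The drawing fixes the configuration at C1, C3 and C5. Electronic energies in the gas phase are used throughout; by reaction energy is meant the difference between the separate, relaxed molecules of the two sides; the geometries come from B3LYP-D3(BJ)/def2-SVP and stay the same at both levels. The reaction energy of this step is -15.1 kcal/mol at B3LYP/def2-SVP, -26.9 kcal/mol at B3LYP-D3(BJ)/def2-SVP, a shift of -11.8 kcal/mol. In this class, with 317 steps counted, the shift has a median of -10.4 kcal/mol, eight of ten from -12.2 kcal/mol to -8.8 kcal/mol; among those counted, this step lies inside that span. As to a further step of the class, take 10.4 kcal/mol off the value at B3LYP/def2-SVP, and the result estimates that step's reaction energy at B3LYP-D3(BJ)/def2-SVP, with a margin of 1.8 kcal/mol (how far that span reaches from its median); such a margin covers the move from one level to the other and says nothing of the error left at the second. For this step the rule yields -15.1 kcal/mol less 10.4 kcal/mol, that is -25.5 kcal/mol; the calculation at B3LYP-D3(BJ)/def2-SVP has -26.9 kcal/mol, a gap of 1.4 kcal/mol, inside the margin.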